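I start with the drawing: `[CH2:8]=[N+:7]=[N-:2].O=C(C(F)(F)F)[C:5]1=[CH:1]CCC1>>O=C(C(F)(F)F)[C@:5]12CCC[C@H:1]1[N:2]=[N:7][CH2:8]2`. On the left, C8 is a methylene end, double-bonded to N7, and N7 carries the positive formal charge. N2 is the terminal nitrogen and carries the negative one. In the second molecule, C5 and C1 are the two carbons of a double bond in a five-membered carbon ring. C5 bears a carbonyl group, and the carbonyl carbon bears a trifluoromethyl group. C1 bears one hydrogen and no such group.

Now the right side. C8 is joined to C5 and N2 is joined to C1. So two bonds form, C8-C5 and N2-C1, and a new five-membered ring closes. The two rings share C5-C1. C8-N7 drops to a single bond. C5-C1 drops to a single bond.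

As drawn, from left to right, this step is a 1,3-dipolar cycloaddition of a diazo compound to an alkene.

I fix the geometry next. The saddle point and the minima on both sides were optimised at B3LYP-D3(BJ)/def2-SVP. At that saddle point the reacting atoms form a ring of five atoms. The shape is s-cis: the carbonyl group on C5 has its oxygen on the same side of its bond to C5 as the double bond C5-C1.

How high is this saddle point? How much energy does the step release? And how far do those two numbers differ from level to level?

I take the geometry's own level first. Energies are given in electronic energy at B3LYP-D3(BJ)/def2-SVP in the gas phase and a barrier is counted from the separated molecules, unless something else is named. The calculation gives a barrier of 8.9 kcal/mol at B3LYP-D3(BJ)/def2-SVP in the gas phase, in electronic energy, above the separated molecules. The step comes with a -31.0 kcal/mol reaction energy at B3LYP-D3(BJ)/def2-SVP in the gas phase, in electronic energy, between the separate, relaxed molecules of the two sides.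

Now the single points on those geometries. I begin with the two levels that differ from the geometry's own in basis set alone. The first of them has a barrier of 7.4 kcal/mol at B3LYP-D3(BJ)/6-31G(d)//B3LYP-D3(BJ)/def2-SVP in the gas phase, in electronic energy, above the separated molecules. Beside it stands a -34.7 kcal/mol reaction energy at B3LYP-D3(BJ)/6-31G(d)//B3LYP-D3(BJ)/def2-SVP in the gas phase, in electronic energy, between the separate, relaxed molecules of the two sides. From B3LYP-D3(BJ)/def2-SVP to B3LYP-D3(BJ)/6-31G(d)//B3LYP-D3(BJ)/def2-SVP the barrier, counted from the separated molecules, falls by 1.5 kcal/mol; both barriers are in electronic energy in the gas phase.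

The next basis set brings a barrier of 13.0 kcal/mol at B3LYP-D3(BJ)/def2-TZVP//B3LYP-D3(BJ)/def2-SVP in the gas phase, in electronic energy, above the separated molecules. With it comes a -25.3 kcal/mol reaction energy at B3LYP-D3(BJ)/def2-TZVP//B3LYP-D3(BJ)/def2-SVP in the gas phase, in electronic energy, between the separate, relaxed molecules of the two sides. From B3LYP-D3(BJ)/def2-SVP to B3LYP-D3(BJ)/def2-TZVP//B3LYP-D3(BJ)/def2-SVP the barrier, counted from the separated molecules, rises by 4.1 kcal/mol; both barriers are in electronic energy in the gas phase.

Two levels remain, and these carry another functional. One of them yields a barrier of 11.5 kcal/mol at M06-2X/6-311+G(d,p)//B3LYP-D3(BJ)/def2-SVP in the gas phase, in electronic energy, above the separated molecules. The same single point has a -36.0 kcal/mol reaction energy at M06-2X/6-311+G(d,p)//B3LYP-D3(BJ)/def2-SVP in the gas phase, in electronic energy, between the separate, relaxed molecules of the two sides. From B3LYP-D3(BJ)/def2-SVP to M06-2X/6-311+G(d,p)//B3LYP-D3(BJ)/def2-SVP the barrier, counted from the separated molecules, rises by 2.6 kcal/mol; both barriers are in electronic energy in the gas phase.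

The final level has a barrier of 14.5 kcal/mol at M06-2X/def2-TZVP//B3LYP-D3(BJ)/def2-SVP in the gas phase, in electronic energy, above the separated molecules. Its counterpart for the whole step is a -32.4 kcal/mol reaction energy at M06-2X/def2-TZVP//B3LYP-D3(BJ)/def2-SVP in the gas phase, in electronic energy, between the separate, relaxed molecules of the two sides. From B3LYP-D3(BJ)/def2-SVP to M06-2X/def2-TZVP//B3LYP-D3(BJ)/def2-SVP the barrier, counted from the separated molecules, rises by 5.6 kcal/mol; both barriers are in electronic energy in the gas phase.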